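`CC(=O)[C-:8]([N+:9](c1c(F)c(F)c(F)c(F)c1F)=[CH2:7])[C:3](C)=[O:1]`

Let us start with what is drawn on the board. The carbon C8 carries the formal negative charge and bears two acetyl groups; C3 is the carbonyl carbon of one of them, and O1 is its oxygen. The third neighbour of C8 is N9, which carries the formal positive charge and a pentafluorophenyl ring, and which is doubly bonded to the methylene end C7. The reaction in front of us is `CC(=O)[C-:8]([N+:9](c1c(F)c(F)c(F)c(F)c1F)=[CH2:7])[C:3](C)=[O:1]>>CC(=O)[C:8]1=[C:3](C)[O:1][CH2:7][N:9]1c1c(F)c(F)c(F)c(F)c1F`. The step drawn here, read from left to right, is a ring closure of an acyl azomethine ylide to a 4-oxazoline. Reading across the arrow, C7-O1 forms. C8-C3 rises to a double bond. N9-C7 drops to a single bond, and C3-O1 drops to a single bond. The other acetyl group stays on C8 in the drawn product, which holds a five-membered ring.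

How high is the saddle point on the way there, and which number do we call its barrier? What happens to that number when we change the kind of energy, and what happens when we change the point we count from?

We fix the convention now: the level is ωB97M-V/def2-TZVP//B3LYP-D3(BJ)/def2-SVP in the gas phase and the energies are given in electronic energy, unless something else is named; a barrier is counted from the reactant at its lowest located minimum. For the bare electronic energy, the calculation gives a barrier of 1.6 kcal/mol in electronic energy above the reactant at its lowest located minimum at ωB97M-V/def2-TZVP//B3LYP-D3(BJ)/def2-SVP in the gas phase. With the zero-point energy comes a barrier of 1.5 kcal/mol in electronic energy with zero-point energy above the reactant at its lowest located minimum at ωB97M-V/def2-TZVP//B3LYP-D3(BJ)/def2-SVP in the gas phase.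

The enthalpy of activation is the heat content of the transition state minus that of the reactant, with zero-point and thermal motion included. For that quantity we have a barrier of 1.0 kcal/mol in enthalpy above the reactant at its lowest located minimum at ωB97M-V/def2-TZVP//B3LYP-D3(BJ)/def2-SVP in the gas phase. Moving on to free energy, we reach a barrier of 2.2 kcal/mol in free energy (harmonic, 1 atm) above the reactant at its lowest located minimum at ωB97M-V/def2-TZVP//B3LYP-D3(BJ)/def2-SVP in the gas phase. A separate treatment of the low modes brings us to a barrier of 1.9 kcal/mol in free energy (low modes after Grimme, 1 atm) above the reactant at its lowest located minimum at ωB97M-V/def2-TZVP//B3LYP-D3(BJ)/def2-SVP in the gas phase. Next is the standard state, with a barrier of 2.2 kcal/mol in free energy (harmonic, 1 M) above the reactant at its lowest located minimum at ωB97M-V/def2-TZVP//B3LYP-D3(BJ)/def2-SVP in the gas phase. Beside it stands a barrier of 1.9 kcal/mol in free energy (low modes after Grimme, 1 M) above the reactant at its lowest located minimum at ωB97M-V/def2-TZVP//B3LYP-D3(BJ)/def2-SVP in the gas phase.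

Our reactant is a single molecule. From where do we count? The minimum at the reactant end of the path is a starting point of its own, and from it we get a barrier of 1.6 kcal/mol in electronic energy above the minimum at the reactant end of the path at ωB97M-V/def2-TZVP//B3LYP-D3(BJ)/def2-SVP in the gas phase.

Where does the step lead? We find a reaction energy in electronic energy between the minima at the two ends of the path at ωB97M-V/def2-TZVP//B3LYP-D3(BJ)/def2-SVP in the gas phase that comes to -19.5 kcal/mol. We also find a reaction energy in electronic energy between the minima at the two ends of the path at B3LYP-D3(BJ)/def2-SVP in the gas phase that comes to -16.5 kcal/mol.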